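Look at what has to change in `CCC(=O)c1ccc([C:1]#[N+:6][S-:3])cc1.Br[C:9]#[CH:7]>>CCC(=O)c1ccc(-[c:1]2[n:6][s:3][cH:7][c:9]2Br)cc1`: two new bonds have to be made, C1-C9 and S3-C7, and no bond has to be broken outright. As drawn, from left to right, this step is a 1,3-dipolar cycloaddition of a nitrile sulfide to an alkyne. What do you see on the left? C1 carries the benzene ring with its ketone group and is joined to N6, and N6 is joined to S3. In the other molecule, C9 carries the bromine and C7 carries the hydrogen. Now close the two new bonds. What do you get? A five-membered ring of C1, N6, S3, C7 and C9, with the bromine on C9, right beside the carbon that holds the benzene ring.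

The saddle point between these two sides and the minima on both sides were optimised at B3LYP-D3(BJ)/def2-SVP, and each other level here is a single point on those geometries. So two questions stay open. How far does the barrier differ when you change the level? And how far does the reaction energy differ? What follows is electronic energy at B3LYP-D3(BJ)/def2-SVP in the gas phase wherever nothing else is named, with each barrier counted from the separated molecules.

Begin with the shifts, and with the first single point: in electronic energy in the gas phase, the change from B3LYP-D3(BJ)/def2-SVP to B3LYP/6-31G(d)//B3LYP-D3(BJ)/def2-SVP raises the barrier, counted from the separated molecules, by 8.4 kcal/mol. Next, in electronic energy in the gas phase, the change from B3LYP-D3(BJ)/def2-SVP to B3LYP-D3(BJ)/6-31G(d)//B3LYP-D3(BJ)/def2-SVP moves the barrier, counted from the separated molecules, by 0.6 kcal/mol, which counts as about the same. Then comes another functional on that same basis set, and in electronic energy in the gas phase, the change from B3LYP-D3(BJ)/def2-SVP to M06-2X/6-31G(d)//B3LYP-D3(BJ)/def2-SVP raises the barrier, counted from the separated molecules, by 4.4 kcal/mol. Last, with functional and basis set both changed, in electronic energy in the gas phase, the change from B3LYP-D3(BJ)/def2-SVP to ωB97M-V/def2-TZVP//B3LYP-D3(BJ)/def2-SVP raises the barrier, counted from the separated molecules, by 2.9 kcal/mol.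

Then what are the barriers themselves, level by level? The barrier in electronic energy above the separated molecules in the gas phase, always with the saddle point and the minima on both sides as optimised at B3LYP-D3(BJ)/def2-SVP, comes to 9.2 kcal/mol at B3LYP-D3(BJ)/def2-SVP, 17.6 kcal/mol at B3LYP/6-31G(d), 8.7 kcal/mol at B3LYP-D3(BJ)/6-31G(d), 13.6 kcal/mol at M06-2X/6-31G(d) and 12.2 kcal/mol at ωB97M-V/def2-TZVP.

Now turn to the two ends of the path, in the same order of levels. For the geometry's own level, the calculation finds a reaction energy of -83.3 kcal/mol in electronic energy between the separate, relaxed molecules of the two sides at B3LYP-D3(BJ)/def2-SVP in the gas phase. Next stands a reaction energy of -76.9 kcal/mol in electronic energy between the separate, relaxed molecules of the two sides at B3LYP/6-31G(d)//B3LYP-D3(BJ)/def2-SVP in the gas phase. Then you have a reaction energy of -85.4 kcal/mol in electronic energy between the separate, relaxed molecules of the two sides at B3LYP-D3(BJ)/6-31G(d)//B3LYP-D3(BJ)/def2-SVP in the gas phase. After that comes a reaction energy of -86.8 kcal/mol in electronic energy between the separate, relaxed molecules of the two sides at M06-2X/6-31G(d)//B3LYP-D3(BJ)/def2-SVP in the gas phase. The list closes with a reaction energy of -90.9 kcal/mol in electronic energy between the separate, relaxed molecules of the two sides at ωB97M-V/def2-TZVP//B3LYP-D3(BJ)/def2-SVP in the gas phase.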